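In the step `[CH3:8][OH:1].CC(C)(c1cccc(F)c1)[CH:6]=[O:3]>>[CH2:8]=[O:1].CC(C)(c1cccc(F)c1)[CH2:6][OH:3]`, which bonds change, how far is its barrier corrected, and what margin applies to a further step of this kind? H8-C6 and H1-O3 have to be made, and H8-C8 and O1-H1 have to be broken. The step drawn here, read from left to right, is an uncatalysed transfer of two hydrogens from an alcohol to a carbonyl group. The alcohol is methanol, `[CH3:8][OH:1]`: C8 carries H8 and two other hydrogens, and O1 carries H1. The carbonyl partner is the aldehyde `CC(C)([CH:6]=[O:3])c1cccc(F)c1`: C6 carries one hydrogen, is double-bonded to O3 and is joined to a quaternary carbon. That quaternary carbon bears two methyl groups and a phenyl ring with a fluorine meta to the point of attachment. C8-O1 rises to a double bond, and C6-O3 drops to a single bond. The products are formaldehyde, `[CH2:8]=[O:1]`, in which C8 bears two hydrogens, and the primary alcohol `CC(C)([CH2:6][OH:3])c1cccc(F)c1`, in which C6 bears the former H8 beside its original hydrogen and O3 bears the former H1. Measured from the separated molecules, the two barriers share one level, B3LYP-D3(BJ)/def2-SVP in the gas phase, which also gave geometries and harmonic frequencies; in this class two molecules meet at the saddle point. Vibrations keep half a quantum each even at absolute zero: the zero-point energy; its change on the way to the saddle point goes into the barrier. The electronic barrier of this step, 21.6 kcal/mol, becomes 19.4 kcal/mol with zero-point energy: the correction amounts to -2.2 kcal/mol. In the 131 steps counted for this class the median correction is -2.4 kcal/mol, four in five from -2.9 kcal/mol to -2.0 kcal/mol; this step's correction lies inside that range. The rule to carry over: electronic barrier less 2.4 kcal/mol gives the barrier with zero-point energy, within 0.5 kcal/mol for at least four in five counted steps. On this step the rule predicts 19.2 kcal/mol, the calculation finds 19.4 kcal/mol, 0.2 kcal/mol away, inside the margin. B3LYP-D3(BJ)/def2-SVP puts this step's electronic barrier too low: on the same geometries ωB97M-V/def2-TZVP gives 30.6 kcal/mol.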